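`CC(=O)[N-:3][N+:7](C)=[CH2:6].O=[N+]([O-])[CH:4]=[CH2:2]`

An acetyl group sits on N3, a methyl group on N7 and a nitro group on C4 in the reaction as drawn: `CC(=O)[N-:3][N+:7](C)=[CH2:6].O=[N+]([O-])[CH:4]=[CH2:2]>>CC(=O)[N:3]1[N:7](C)[CH2:6][CH2:2][C@H:4]1[N+](=O)[O-]`. As drawn, from left to right, this step is a 1,3-dipolar cycloaddition of an azomethine imine to an alkene.

The azomethine imine `[CH2:6]=[N+:7](C)[N-:3]C(C)=O` presents a chain of three reacting atoms: N3, N7 and C6. N3 carries a formal negative charge, and the carbonyl carbon of the acetyl group is bonded directly to it. N7 carries a formal positive charge and the methyl group, and a double bond joins it to C6. C6 is a methylene end with two hydrogens. The alkene `[CH2:2]=[CH:4][N+](=O)[O-]` has two reacting carbons, C4 and C2, joined by a double bond. C4 bears one hydrogen and the nitro group, whose nitrogen is bonded directly to C4 and carries a formal positive charge beside a formally negative oxygen. C2 is a methylene end with two hydrogens.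

Two bonds form in this step: C6-C2 joins the two methylene ends, and N3-C4 joins the acetyl-bearing nitrogen to the nitro-bearing carbon. C6-N7 drops to a single bond, and C2-C4 drops to a single bond. No bond breaks as drawn. The transition state of this step has the exo shape. The product `CC(=O)[N:3]1[C@H:4]([N+](=O)[O-])[CH2:2][CH2:6][N:7]1C` holds a new five-membered ring of N3, N7, C6, C2 and C4, with no formal charge on N3 or N7. C4 is now a stereocentre, drawn as one configuration.

On geometries from B3LYP-D3(BJ)/def2-SVP throughout: electronic energies in the gas phase, with barriers from the complex of the two partners. The two molecules first bind to a complex that lies 5.9 kcal/mol below them at B3LYP-D3(BJ)/def2-SVP; the saddle point lies above that complex and 1.5 kcal/mol below the separated molecules: hence the barriers here count from the complex. One caution: in a basis of this size each partner borrows the other's basis functions once the two are close, which lowers the complex and the transition state by a few kcal/mol against the separated molecules (basis-set superposition). From B3LYP-D3(BJ)/def2-SVP to B3LYP-D3(BJ)/def2-TZVP this step's barrier goes from 4.4 kcal/mol to 6.4 kcal/mol: by +2.0 kcal/mol. For that change the class's median is +2.3 kcal/mol over 133 steps computed alike; eight of ten lie between +1.6 kcal/mol and +2.9 kcal/mol; this step lies inside that span. For a next step of this class computed alike: add the class's median to the barrier at B3LYP-D3(BJ)/def2-SVP and allow for 0.7 kcal/mol: in eight of ten or more of these steps the sum lay that near the barrier at B3LYP-D3(BJ)/def2-TZVP. On this step itself 4.4 kcal/mol with the median added gives 6.7 kcal/mol, 0.3 kcal/mol from the 6.4 kcal/mol at B3LYP-D3(BJ)/def2-TZVP: within that allowance; without the median added the miss is 2.0 kcal/mol; this step is itself among the 133 steps counted.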